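What is the barrier of the step `C1CC[C:5]([CH:1]=[O:6])=[C:4]([CH3:9])C1>>C1CC/[C:5](=[CH:1]/[OH:6])[C:4](=[CH2:9])C1`, and which number does the word barrier stand for here?

On the left, C4 and C5 are ring carbons joined by a double bond. C4 bears the methyl carbon C9, and H9 is one of its hydrogens. C5 bears the carbonyl carbon C1, which is double-bonded to O6. On the right, the former H9 sits on O6, and C9 is a methylene end on the ring. As drawn, H9-C9 breaks and H9-O6 forms. C9-C4 rises to a double bond, and so does C5-C1. C4-C5 drops to a single bond, and so does C1-O6. As drawn, from left to right, this step is a [1,5] sigmatropic shift of hydrogen from a methyl group, cis to the carbonyl group, to the oxygen of an enone or enal, giving a dienol.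

The forecaster mistook the methyl carbon-hydrogen bond, which is allylic, for an unactivated one, and reasoned that breaking it was costly. It thought that the conjugated chain gave the only help. The forecaster expected the oxygen end to accept the hydrogen more readily than a carbon end. It reasoned that this would offset only part of the cost. For the end of the path, the forecaster reasoned that the enol form was less stable because a carbonyl group was worth more than an enol double bond plus a hydroxyl. It expected a further cost from trading the tetrasubstituted ring double bond for a less substituted exocyclic methylene. The forecaster concluded that both factors pointed uphill.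

Unless something else is named, barriers are counted from the reactant at its lowest located minimum and given in electronic energy, in the gas phase, at ωB97M-V/def2-TZVP//B3LYP-D3(BJ)/def2-SVP. The calculation gives a 33.2 kcal/mol barrier at ωB97M-V/def2-TZVP//B3LYP-D3(BJ)/def2-SVP in the gas phase, in electronic energy, above the reactant at its lowest located minimum. The blind forecast of 37.0 kcal/mol for the barrier in electronic energy above the reactant at its lowest located minimum at ωB97M-V/def2-TZVP//B3LYP-D3(BJ)/def2-SVP in the gas phase proved 3.8 kcal/mol too high.

The kind of energy comes next. Zero-point energy is the vibrational energy that a molecule keeps even at absolute zero. With this term included, the step has a 30.5 kcal/mol barrier at ωB97M-V/def2-TZVP//B3LYP-D3(BJ)/def2-SVP in the gas phase, in electronic energy with zero-point energy, above the reactant at its lowest located minimum. Enthalpy brings a 29.8 kcal/mol barrier at ωB97M-V/def2-TZVP//B3LYP-D3(BJ)/def2-SVP in the gas phase, in enthalpy, above the reactant at its lowest located minimum. Free energy brings a 31.3 kcal/mol barrier at ωB97M-V/def2-TZVP//B3LYP-D3(BJ)/def2-SVP in the gas phase, in free energy (harmonic, 1 atm), above the reactant at its lowest located minimum. The treatment of the low modes brings a 31.3 kcal/mol barrier at ωB97M-V/def2-TZVP//B3LYP-D3(BJ)/def2-SVP in the gas phase, in free energy (low modes after Grimme, 1 atm), above the reactant at its lowest located minimum. A change of standard state brings a 31.3 kcal/mol barrier at ωB97M-V/def2-TZVP//B3LYP-D3(BJ)/def2-SVP in the gas phase, in free energy (harmonic, 1 M), above the reactant at its lowest located minimum. Both changes at once bring a 31.3 kcal/mol barrier at ωB97M-V/def2-TZVP//B3LYP-D3(BJ)/def2-SVP in the gas phase, in free energy (low modes after Grimme, 1 M), above the reactant at its lowest located minimum.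

The level of theory is the other thing to vary. One set of structures, the saddle point and the minima on both sides as optimised at B3LYP-D3(BJ)/def2-SVP, gives a barrier in electronic energy above the reactant at its lowest located minimum in the gas phase of 30.2 kcal/mol at B3LYP-D3(BJ)/def2-SVP, 31.8 kcal/mol at B3LYP-D3(BJ)/def2-TZVP, 33.0 kcal/mol at M06-2X/6-311+G(d,p) and 33.2 kcal/mol at ωB97M-V/def2-TZVP. Going from B3LYP-D3(BJ)/def2-SVP to B3LYP-D3(BJ)/def2-TZVP//B3LYP-D3(BJ)/def2-SVP, in electronic energy in the gas phase, raises the barrier, counted from the reactant at its lowest located minimum, by 1.6 kcal/mol. Going from B3LYP-D3(BJ)/def2-SVP to M06-2X/6-311+G(d,p)//B3LYP-D3(BJ)/def2-SVP, in electronic energy in the gas phase, raises the barrier, counted from the reactant at its lowest located minimum, by 2.8 kcal/mol.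

The step leads to the dienol `C=C1CCCC/C1=C/O`. The path shows a 14.2 kcal/mol reaction energy at B3LYP-D3(BJ)/def2-SVP in the gas phase, in electronic energy, between the minima at the two ends of the path. It also shows a 13.1 kcal/mol reaction energy at ωB97M-V/def2-TZVP//B3LYP-D3(BJ)/def2-SVP in the gas phase, in electronic energy, between the minima at the two ends of the path. The step carries a 14.9 kcal/mol reaction energy at ωB97M-V/def2-TZVP//B3LYP-D3(BJ)/def2-SVP in the gas phase, in electronic energy, between the reactant and the product, each at its lowest located minimum. The blind forecast of 12.0 kcal/mol for the reaction energy in electronic energy between the reactant and the product, each at its lowest located minimum at ωB97M-V/def2-TZVP//B3LYP-D3(BJ)/def2-SVP in the gas phase proved 2.9 kcal/mol too low.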